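In `[CH:2]#[N+:8][NH-:5].C/[CH:6]=[CH:4]/C1CCC1>>C[C@@H:6]1[NH:5][N:8]=[CH:2][C@H:4]1C1CCC1`, the alkene carbon C4 bears the cyclobutyl group and C6 the methyl group, while the other partner has only a hydrogen on C2 and one on N5. N8 carries the formal positive charge and N5 the formal negative one. As drawn, from left to right, this step is a 1,3-dipolar cycloaddition of a nitrile imine to an alkene. C2-C4 and N5-C6 are the new bonds, C2-N8 drops to a double bond, and C4-C6 drops to a single bond. The product is a ring of five atoms.

The forecaster reasoned that a dipole lacking any conjugating aryl group would be eager to bend into a ring. It thought the plain dialkyl alkene would offer only a moderate frontier-orbital match. The two alkyl groups should raise the barrier slightly. The forecaster expected bonding concentrated at C2-C4 to keep the barrier in check. The forecaster reasoned that a linear dipole relaxing into a ring would release much energy as two pi bonds give way to two sigma bonds. Some eclipsing in the new ring should offset part of that.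

For the numbers that come next, unless something else is named, an energy here is an electronic energy at ωB97M-V/def2-TZVP on geometries from B3LYP-D3(BJ)/def2-SVP in the gas phase and a barrier is counted from the separated molecules. The calculation finds a barrier that comes to 9.3 kcal/mol above the separated molecules, in electronic energy at ωB97M-V/def2-TZVP//B3LYP-D3(BJ)/def2-SVP in the gas phase. The blind forecast of 11.5 kcal/mol for the barrier in electronic energy above the separated molecules at ωB97M-V/def2-TZVP//B3LYP-D3(BJ)/def2-SVP in the gas phase was 2.2 kcal/mol too high.

That figure is one of several for the same saddle point. Zero-point energy is the first correction, and with it the climb stands as a barrier that comes to 10.6 kcal/mol above the separated molecules, in electronic energy with zero-point energy at ωB97M-V/def2-TZVP//B3LYP-D3(BJ)/def2-SVP in the gas phase. Enthalpy comes next, with a barrier that comes to 9.9 kcal/mol above the separated molecules, in enthalpy at ωB97M-V/def2-TZVP//B3LYP-D3(BJ)/def2-SVP in the gas phase.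

The free energy of activation is the difference in free energy between the saddle point and the state from which the count starts. The harmonic treatment yields a barrier that comes to 22.2 kcal/mol above the separated molecules, in free energy (harmonic, 1 atm) at ωB97M-V/def2-TZVP//B3LYP-D3(BJ)/def2-SVP in the gas phase. Treating the low modes after Grimme gives a barrier that comes to 22.5 kcal/mol above the separated molecules, in free energy (low modes after Grimme, 1 atm) at ωB97M-V/def2-TZVP//B3LYP-D3(BJ)/def2-SVP in the gas phase. A change of standard state brings a barrier that comes to 20.3 kcal/mol above the separated molecules, in free energy (harmonic, 1 M) at ωB97M-V/def2-TZVP//B3LYP-D3(BJ)/def2-SVP in the gas phase. The same change under the Grimme treatment brings a barrier that comes to 20.6 kcal/mol above the separated molecules, in free energy (low modes after Grimme, 1 M) at ωB97M-V/def2-TZVP//B3LYP-D3(BJ)/def2-SVP in the gas phase.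

All of these start from the separated molecules. The other zero is the complex that the two partners form, and from it the computed climb is a barrier that comes to 12.5 kcal/mol above the complex of the two partners, in electronic energy at ωB97M-V/def2-TZVP//B3LYP-D3(BJ)/def2-SVP in the gas phase. That zero also serves for the free energy, where the harmonic treatment yields a barrier that comes to 17.7 kcal/mol above the complex of the two partners, in free energy (harmonic, 1 M) at ωB97M-V/def2-TZVP//B3LYP-D3(BJ)/def2-SVP in the gas phase.

How far apart do the two zeros lie? Counted from the complex of the two partners the barrier in electronic energy at B3LYP-D3(BJ)/def2-SVP in the gas phase is 4.6 kcal/mol higher than counted from the separated molecules. One caution: in a basis of this size each partner borrows the other's basis functions once the two are close, which lowers the complex and the transition state by a few kcal/mol against the separated molecules (basis-set superposition).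

The path ends at the product, `C[C@@H]1NN=C[C@H]1C1CCC1`. The step shows a reaction energy of -64.9 kcal/mol between the minima at the two ends of the path, in electronic energy at ωB97M-V/def2-TZVP//B3LYP-D3(BJ)/def2-SVP in the gas phase. The geometry method returns a reaction energy of -58.0 kcal/mol between the minima at the two ends of the path, in electronic energy at B3LYP-D3(BJ)/def2-SVP in the gas phase. The relaxed molecules give a reaction energy of -68.0 kcal/mol between the separate, relaxed molecules of the two sides, in electronic energy at ωB97M-V/def2-TZVP//B3LYP-D3(BJ)/def2-SVP in the gas phase. The blind forecast of -52.0 kcal/mol for the reaction energy in electronic energy between the separate, relaxed molecules of the two sides at ωB97M-V/def2-TZVP//B3LYP-D3(BJ)/def2-SVP in the gas phase was 16.0 kcal/mol too high.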